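The first partner, `C/[CH:8]=[CH:6]\O`, is an enol. C8 carries a methyl group and a hydrogen, C6 carries the hydroxyl group and a hydrogen, and the two carbons are joined by a double bond. The second partner, `N[NH:1][CH:4]=O`, is a formyl hydrazide. N1 bears a hydrogen and an amino group and is bonded to the formyl carbon C4, which in turn carries a hydrogen and the carbonyl oxygen. In the product `C[C@@H:8]([CH:4]=O)[C@H:6](O)[NH:1]N` the formyl group stands on C8 and the hydrazine nitrogen N1 stands on C6, next to the hydroxyl group.

Reading one side against the other gives the list of changes. C8-C4 forms and C6-N1 forms, while N1-C4 breaks and C6-C8 drops to a single bond. The amide bond of the hydrazide is opened and its two ends are placed on the two carbons of the enol. The reacting atoms C8, C4, N1 and C6 form a ring of four atoms at the transition state.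

Several things are open. Do the two new bonds close in one motion or one after the other? How far has the amide bond given way at the top of the path? Where in the stretch of bond changes does the top lie, and how high is it?

Two conventions come before any number. As to the bonding measures, the charges are IAO charges and the bond orders are of Wiberg's kind, in the IAO basis. As to the energies, what follows is electronic energy at B3LYP-D3(BJ)/def2-SVP in the gas phase wherever nothing else is named, with each barrier counted from the complex of the two partners.

The sequence of the two bonds to the formyl carbon is settled in the calculation: along the path C8-C4 changes before N1-C4. For the two new bonds, along the path C8-C4 changes before C6-N1.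

The place to inspect next is the top of the path, where the four-membered arrangement of reacting atoms can be judged by the two forming contacts and the amide bond. In the computed path, at 38% of the stretch of the path in which the bonds change the electronic energy at B3LYP-D3(BJ)/def2-SVP in the gas phase is 51.0 kcal/mol above the complex of the two partners, with C8-C4 at 1.73 Å (bond order 0.66), C6-N1 at 2.13 Å (0.32), N1-C4 at 1.54 Å (0.82). The step has a barrier of 51.0 kcal/mol in electronic energy above the complex of the two partners at B3LYP-D3(BJ)/def2-SVP in the gas phase. A single-point energy on the same geometries yields a barrier of 51.9 kcal/mol in electronic energy above the complex of the two partners at ωB97M-V/def2-TZVP//B3LYP-D3(BJ)/def2-SVP in the gas phase.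

What remains is the product end of the stretch. The things to look at there are the distance between N1 and the formyl carbon, and the two bonds that tie the fragments to the former enol carbons. Near the end, at 99% of the stretch of the path in which the bonds change the electronic energy at B3LYP-D3(BJ)/def2-SVP in the gas phase is 9.1 kcal/mol above the complex of the two partners, with C8-C4 at 1.53 Å (bond order 0.95), C6-N1 at 1.48 Å (0.95), N1-C4 at 2.29 Å (0.12).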